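What can be read off the drawing before any number is asked for? In `CC(C)N=[C:1]=[O:4]` the carbon C1 stands between a nitrogen and an oxygen and is doubly bonded to both; the nitrogen bears an isopropyl group, the oxygen bears nothing. The partner is `[H][H]`, two hydrogens, Ha and Hb, joined by one bond.

Which bonds must change? In channel 1, `CC(C)N=[C:1]=[O:4].[H][H]>>CC(C)/N=[CH:1]/[OH:4]`, C1-Hb forms, O4-Ha forms, Ha-Hb breaks, and C1-O4 drops to a single bond; the product is `CC(C)/N=C/O`. In channel 2, `CC(C)[N:6]=[C:1]=O.[H][H]>>CC(C)[NH:6][CH:1]=O`, C1-Hb forms again, N6-Ha forms, Ha-Hb breaks, and N6-C1 drops to a single bond; the product is `CC(C)NC=O`. In both channels the reacting atoms form a ring of four atoms at the transition state. The fork lies in the atom that receives Ha.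

What would one say from the structures alone? The forecaster pictured Hb as the hydride-like end of dihydrogen and Ha as the proton-like end. It reasoned that the nitrogen carries a more basic lone pair than the oxygen, and that the isopropyl group should add electron density there. The forecaster argued that a more basic nitrogen would engage the proton-like end better in the four-membered ring. It thought that channel 2 would also keep the carbon-oxygen double bond, to the forecaster the stronger of the two that could remain. The forecaster judged that the product of channel 2 should be the more stable one, and that part of this preference should show at the barrier. The forecaster expected that channel 2 would have the lower barrier, by a clear margin that should stay limited since both saddle points would be alike in shape.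

To test any of this, a convention for the energies is needed: the level is B3LYP-D3/TZVP in the gas phase and the energies are given in electronic energy, unless something else is named; a barrier is counted from the separate reactants, each as the data set optimised it on its own. The energies are the RGD1 data set's own, at B3LYP-D3/TZVP; the set assigned each saddle point to its reaction with a trained classifier and reports no path followed from any of them at a DFT level; bond orders and charges are ours, at B3LYP-D3(BJ)/def2-SVP on the data set's geometries. On the two barriers: the blind forecast that channel 2 would have the lower barrier holds: the barrier in electronic energy at B3LYP-D3/TZVP in the gas phase (above the separate reactants, each as the data set optimised it on its own) on channel 1, 70.9 kcal/mol, is higher than that on channel 2, 59.4 kcal/mol. As for the size of the gap, the blind forecast of 8.0 kcal/mol for the gap by which channel 2 would lie below the other, both barriers taken in electronic energy at B3LYP-D3/TZVP in the gas phase (above the separate reactants, each as the data set optimised it on its own), came out 3.5 kcal/mol too small.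

The verdict of the calculation comes in two statements: channel 2 has the lower barrier of the two channels told here, and the barrier in electronic energy at B3LYP-D3/TZVP in the gas phase (above the separate reactants, each as the data set optimised it on its own) of channel 2 lies 11.5 kcal/mol below that of channel 1. How do the two product sides compare? In the calculation the reaction energy in electronic energy at B3LYP-D3/TZVP in the gas phase (between the molecules of the two sides, each as the data set optimised it on its own) on channel 1, -4.3 kcal/mol, is higher than that on channel 2, -23.8 kcal/mol.

What sets the two saddle points apart? That question needs bond orders and charges, and their meaning must be fixed: charges are IAO charges and bond orders are Wiberg bond orders in the IAO basis, at B3LYP-D3(BJ)/def2-SVP on the data set's geometries. On position, the transition state is central in both channels. What the channels share comes next: the two channels are about the same in the share of its change in bond order that C1-Hb has made and the share of its change in bond order that Ha-Hb has made, all at the transition state. The bond to Ha is the one that differs by its atoms: O4-Ha has made 39% of its change in bond order at the transition state of channel 1, and N6-Ha has made 38% of its change in bond order at the transition state of channel 2. Within channel 1, Ha-Hb is further along than O4-Ha at the transition state of channel 1, and at the transition state of channel 1, O4-Ha and C1-Hb are about equally far along. Within channel 2, Ha-Hb is further along than N6-Ha at the transition state of channel 2, and C1-Hb and N6-Ha are about equally far along at the transition state of channel 2.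

That leaves the charges on the four ring atoms. The heteroatom and the carbon carry -0.48 e on O4 at the transition state of channel 1 and 0.43 e on C1. The other ring has -0.41 e on N6 at the transition state of channel 2 and 0.45 e on C1. For the hydrogen bound for carbon, the charge on Hb at the transition state of channel 2, -0.11 e, is more positive than that at the transition state of channel 1, -0.20 e. For the hydrogen bound for the heteroatom, the charge on Ha at the transition state of channel 1, 0.29 e, is more positive than that at the transition state of channel 2, 0.24 e. Which charge on Ha goes with which barrier?

In this pair the lower barrier in electronic energy at B3LYP-D3/TZVP in the gas phase goes with the less positive charge on Ha at the transition state.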